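The reactant `CC(=O)[CH2:9][C:1](=O)[C:7]#[CH:3]` carries its reacting atoms in a short chain. C1 is a ketone carbon. On one side it holds the methylene carbon C9, which in turn bears an acetyl group. On the other side it holds C7, the inner carbon of an alkyne whose outer carbon C3 carries only a hydrogen.

What has to happen to reach `CC(=O)[CH2:9][c:7]1[cH:3][c:1]1=O`? C9-C1 breaks and C9-C7 forms, so the acetonyl group moves from the ketone carbon to its alkyne neighbour. C1-C3 forms, so a ring of three carbons closes, made of C1, C7 and C3, with the oxygen still on C1. The four reacting atoms make up a ring of four in the transition state.

What would one expect from these structures alone? The forecaster reasoned that the oxygen on C1 could take up charge as C1 reaches for the outer alkyne carbon. It therefore expected the ring closure to come first, and it expected the acetonyl group to detach and slide over only once the small ring was forming. That should give a closure phase and a migration phase through a single transition state. The forecaster mistook the ketone of the migrating group for a distant one, though it is bonded directly to C9, and thought that this ketone would offer little help, and that a saturated carbon should migrate sluggishly. The forecaster judged the product ring costly to make, so it expected the transition state to look like the product. From the sluggish migration and the costly product it guessed the height of the barrier.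

Before the path is followed, two conventions are needed. On the bonds, by bond order is meant the Wiberg bond order in the IAO basis, by charge the IAO charge. On the energies, what follows is electronic energy at B3LYP-D3(BJ)/def2-SVP in the gas phase wherever nothing else is named, with each barrier counted from the minimum at the reactant end of the path.

Where does the top of the path lie? The calculation gives that the transition state lies at 23% of the stretch of the path in which the bonds change. On its position: the blind forecast that the transition state would be late does not hold: judged by how far the bond changes have come, the transition state is early.

How high is that top? The calculation gives a barrier of 62.6 kcal/mol in electronic energy above the minimum at the reactant end of the path at B3LYP-D3(BJ)/def2-SVP in the gas phase. Beside it stands a barrier of 68.7 kcal/mol in electronic energy above the minimum at the reactant end of the path at ωB97M-V/def2-TZVP//B3LYP-D3(BJ)/def2-SVP in the gas phase. On the height: the blind forecast of 65.0 kcal/mol for the barrier in electronic energy above the minimum at the reactant end of the path at B3LYP-D3(BJ)/def2-SVP in the gas phase came out 2.4 kcal/mol too high.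

Where do the atoms stand just past the top? The thing to look at is C9, which sits between its old partner and its new one, and the gap across which the ring must close. In the calculation, 25% into the stretch of the path in which the bonds change, the electronic energy at B3LYP-D3(BJ)/def2-SVP in the gas phase stands at 62.3 kcal/mol above the minimum at the reactant end of the path; C9-C7 is 2.05 Å long (bond order 0.39), C1-C3 is 2.55 Å long (0.09), C9-C1 is 2.20 Å long (0.24).

Which of the two new bonds is further along at the top itself? According to the calculation, C9-C7 is further along than C1-C3 at the transition state. For the breaking bond and the ring closure, along the path C9-C1 changes before C1-C3.

When does each new bond reach its midpoint? For the migration the calculation gives that C9-C7 is half changed at 29% of the stretch of the path in which the bonds change. For the closure, C1-C3 is half changed at 87% of that stretch. On the sequence: the blind forecast that C1-C3 would change before C9-C7 along the path does not hold: along the path C1-C3 lags behind C9-C7.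

What remains to be looked at near the product end is the three-membered ring, and what is left between C9 and the ketone carbon. There, 98% into the stretch of the path in which the bonds change, the electronic energy at B3LYP-D3(BJ)/def2-SVP in the gas phase stands at 12.3 kcal/mol above the minimum at the reactant end of the path; C9-C7 is 1.47 Å long (bond order 1.00), C1-C3 is 1.60 Å long (0.90), C9-C1 is 2.68 Å long (0.02).

Does the path pass through a resting place between the two events? On its shape: the blind forecast that the path would run in two stages holds: the path runs in two stages through a single transition state, with no minimum between them.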